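The methyl member: `[CH2:9]=[N+:7]=[N-:3].C/[CH:6]=[CH:5]/C>>C[C@H:6]1[CH2:9][N:7]=[N:3][C@@H:5]1C`

The phenylthio member: `[CH2:9]=[N+:7]=[N-:3].C/[CH:5]=[CH:6]/Sc1ccccc1>>C[C@H:5]1[N:3]=[N:7][CH2:9][C@@H:6]1Sc1ccccc1`

The two reactions shown share their class: either one, taken from left to right as drawn, is a 1,3-dipolar cycloaddition of a diazo compound to an alkene.

Same in both members: the left-hand side has two molecules, the diazo compound and an alkene. In the diazo compound, the methylene carbon C9 is double-bonded to N7, and N7 is double-bonded to N3, with a formal positive charge on N7 and a formal negative charge on N3. In the alkene, C5 and C6 share the double bond, and C5 carries a methyl group. The right-hand side of each member is one neutral molecule, built on a five-membered ring of C5, C6, C9, N7 and N3. Two bonds are new on that side: C9-C6 forms and N3-C5 forms. C9-N7 drops to a single bond, and C6-C5 drops to a single bond. The one group that changes sits on C6, an atom whose bonds change: the methyl member has a methyl group there, and the phenylthio member has a phenylthio group, joined through its sulfur atom. On the right-hand side the group is still on C6, now a ring carbon that holds the new bond to C9 and stands next to C5, which holds the new bond to N3.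

Two reaction energies within 1.0 kcal/mol of each other are too close to call; otherwise the more negative one is named as the lower; the reaction energies compared are electronic ones, for the gas phase; either member's reaction energy is a difference between the separate, relaxed molecules of the two sides: right-hand side less left-hand side; structures are not part of the comparison: reactants and products are those optimised at B3LYP-D3(BJ)/def2-SVP for both levels.

The methyl member has a reaction energy of -33.0 kcal/mol at B3LYP-D3(BJ)/def2-SVP, the phenylthio member one of -32.3 kcal/mol, 0.7 kcal/mol from each other: no lower member is named.

Taken at B3LYP-D3(BJ)/def2-TZVP, the reaction energy is -29.3 kcal/mol in the methyl member's case and -27.9 kcal/mol in the phenylthio member's; the methyl member's reaction energy is the lower of the two, by 1.4 kcal/mol.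

On paper, the phenylthio member's reaction forwards and the methyl member's backwards add up to an exchange, whose energy is the phenylthio member's reaction energy less the methyl member's.

Putting B3LYP-D3(BJ)/def2-TZVP in place of B3LYP-D3(BJ)/def2-SVP shifts the methyl member's reaction energy by +3.7 kcal/mol and the phenylthio member's by +4.4 kcal/mol; the difference was +0.7 kcal/mol and becomes +1.4 kcal/mol: a change of 0.7 kcal/mol.

For 132 counted pairs from 150 reactions of the class, signs aside, the median is 4.3 kcal/mol for a reaction energy's shift and 0.6 kcal/mol for a difference's change, and 1.1 kcal/mol bounds the change in eight pairs out of ten; a lower member is named at B3LYP-D3(BJ)/def2-SVP in 92 pairs; at B3LYP-D3(BJ)/def2-TZVP that member stays lower in 80, gives way in none, and the call is too close in 12; the pairs counted for the class include this pair.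

On a further pair from this class, the difference at B3LYP-D3(BJ)/def2-SVP is kept as the estimate at B3LYP-D3(BJ)/def2-TZVP, with 1.1 kcal/mol either way covering eight cases out of ten; the lower member stays the lower in 80 of 92 pairs that can be ranked; one reaction energy alone shifts by 4.3 kcal/mol in the median, at least double the 0.6 kcal/mol of a difference; the 1.1 kcal/mol reflects how the differences scatter, not how accurate either level is.

The rule, applied to this pair, misses by 0.7 kcal/mol, within the 1.1 kcal/mol allowed; the call is too close at B3LYP-D3(BJ)/def2-SVP; at B3LYP-D3(BJ)/def2-TZVP the lower reaction energy belongs to the methyl member.

How often such an estimate holds was counted on some computed cases of the class; for further cases it may hold less often.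

On the same geometries the more reliable ωB97M-V/def2-TZVP gives reaction energies of -38.8 kcal/mol for the methyl member and -37.9 kcal/mol for the phenylthio member.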